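The bonds to break in `C1CC1[C:8]1=[CH:5][CH2:9][C:7](=[O:3])[CH2:1]1>>[O+:3]#[C-:7].C1CC1[C:8]([CH:5]=[CH2:9])=[CH2:1]` are C9-C7 and C1-C7, and no pair of atoms unbonded on the left is joined on the right. As drawn, from left to right, this step is a cheletropic loss of carbon monoxide from a cyclic ketone to a diene. On the left stands a cyclic ketone with a five-membered ring of C8, C5, C9, C7 and C1, in which C7 is the carbonyl carbon and C5-C8 is a double bond. C8 carries a cyclopropyl group, C5 carries one hydrogen, and C9 and C1 are methylene carbons, each bonded to C7. On the right stand two molecules. One is carbon monoxide, in which C7-O3 is drawn as a triple bond, with a formal positive charge on O3 and a formal negative charge on C7. The other is an open-chain diene. C9-C5 rises to a double bond, C8-C1 rises to a double bond, and C5-C8 drops to a single bond. C9 and C1 are the methylene ends of the diene. The comparison is of electronic energies in the gas phase; reaction energies are differences between the separate, relaxed molecules of the two sides; the geometries come from B3LYP-D3(BJ)/def2-SVP and stay the same at both levels. The reaction energy of this step is 27.9 kcal/mol at B3LYP/def2-SVP, 30.7 kcal/mol at B3LYP-D3(BJ)/def2-SVP, a shift of +2.8 kcal/mol. In this class, with 454 steps counted, the median shift is +3.7 kcal/mol and eight of ten fall between +2.7 kcal/mol and +4.2 kcal/mol; among those counted, this step lies inside that span. Given a further step of the class, its reaction energy at B3LYP/def2-SVP plus 3.7 kcal/mol stands for the one at B3LYP-D3(BJ)/def2-SVP, allowing 1.0 kcal/mol, as far as that span reaches from the median; the margin tells how well the one level can stand in for the other in this class, not how accurate either is. Applied to this step, the rule turns 27.9 kcal/mol into 31.6 kcal/mol (plus 3.7 kcal/mol); at B3LYP-D3(BJ)/def2-SVP the calculation gives 30.7 kcal/mol, 0.9 kcal/mol away, inside the margin. On the same geometries the more reliable ωB97M-V/def2-TZVP gives this step a reaction energy of +25.6 kcal/mol.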